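How high is the barrier of this step, and which of the numbers quoted for it is "the barrier"?

Begin with the drawing: `CC[N+:4](=[CH2:5])[O-:3].COC(=O)C[C:1]#[CH:9]>>CC[N:4]1[CH2:5][CH:9]=[C:1](CC(=O)OC)[O:3]1`. On the left, N4 carries an ethyl group and stands between the methylene end C5 and the oxygen O3, with a positive formal charge on N4 and a negative one on O3. In the other partner, C9 is the terminal carbon of the triple bond, and C1 carries a methylene linked to the ester group. The step drawn here, read from left to right, is a 1,3-dipolar cycloaddition of a nitrone to an alkyne. Two bonds form, C5-C9 and O3-C1. C5-N4 drops to a single bond, C1-C9 drops to a double bond, and the product is drawn with a ring of five atoms.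

The forecaster reasoned that the orbitals of the alkyne would pair poorly with those of the nitrone. It assumed that no strong electronic bias would pull the approach along. The small methylene end should still react readily, and the ethyl group on nitrogen should stand little in the way. For the overall change, the forecaster argued that two new single bonds and a carbon-carbon double bond should release energy. The weak nitrogen-oxygen bond in the new ring would give some of that back.

Now for the climb itself. The level is ωB97M-V/def2-TZVP//B3LYP-D3(BJ)/def2-SVP in the gas phase, the energies are given in electronic energy and a barrier is counted from the separated molecules, unless something else is named. The saddle point of this step, where the reacting atoms form a ring of five, has a barrier of 8.6 kcal/mol above the separated molecules, in electronic energy at ωB97M-V/def2-TZVP//B3LYP-D3(BJ)/def2-SVP in the gas phase. The blind forecast of 18.0 kcal/mol for the barrier in electronic energy above the separated molecules at ωB97M-V/def2-TZVP//B3LYP-D3(BJ)/def2-SVP in the gas phase was 9.4 kcal/mol too high.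

Every number from here on belongs to that same saddle point, and the kind of energy is what changes. Zero-point energy is the vibrational energy a molecule keeps even in its lowest state. Including it brings a barrier of 9.9 kcal/mol above the separated molecules, in electronic energy with zero-point energy at ωB97M-V/def2-TZVP//B3LYP-D3(BJ)/def2-SVP in the gas phase. Enthalpy comes next, with a barrier of 9.3 kcal/mol above the separated molecules, in enthalpy at ωB97M-V/def2-TZVP//B3LYP-D3(BJ)/def2-SVP in the gas phase. Free energy then gives a barrier of 22.8 kcal/mol above the separated molecules, in free energy (harmonic, 1 atm) at ωB97M-V/def2-TZVP//B3LYP-D3(BJ)/def2-SVP in the gas phase. The low-mode treatment yields a barrier of 23.5 kcal/mol above the separated molecules, in free energy (low modes after Grimme, 1 atm) at ωB97M-V/def2-TZVP//B3LYP-D3(BJ)/def2-SVP in the gas phase. A change of standard state brings a barrier of 20.9 kcal/mol above the separated molecules, in free energy (harmonic, 1 M) at ωB97M-V/def2-TZVP//B3LYP-D3(BJ)/def2-SVP in the gas phase. The same change applied to the low-mode value brings a barrier of 21.6 kcal/mol above the separated molecules, in free energy (low modes after Grimme, 1 M) at ωB97M-V/def2-TZVP//B3LYP-D3(BJ)/def2-SVP in the gas phase.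

Now for where the step leads. The separate molecules give a -54.2 kcal/mol reaction energy between the separate, relaxed molecules of the two sides, in electronic energy at ωB97M-V/def2-TZVP//B3LYP-D3(BJ)/def2-SVP in the gas phase. The two minima give a -45.1 kcal/mol reaction energy between the minima at the two ends of the path, in electronic energy at ωB97M-V/def2-TZVP//B3LYP-D3(BJ)/def2-SVP in the gas phase. These minima also carry a -41.8 kcal/mol reaction energy between the minima at the two ends of the path, in electronic energy at B3LYP-D3(BJ)/def2-SVP in the gas phase. The blind forecast of -35.0 kcal/mol for the reaction energy in electronic energy between the separate, relaxed molecules of the two sides at ωB97M-V/def2-TZVP//B3LYP-D3(BJ)/def2-SVP in the gas phase was 19.2 kcal/mol too high.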